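`N#C/[C:7](=[CH:2]/[CH:9]=[CH2:6])[CH:5]=[CH2:4]>>N#C[C:7]1=[CH:5][CH2:4][CH2:6][CH:9]=[CH:2]1`

`C[Si](C)(C)/[C:7](=[CH:2]/[CH:9]=[CH2:6])[CH:5]=[CH2:4]>>C[Si](C)(C)[C:7]1=[CH:5][CH2:4][CH2:6][CH:9]=[CH:2]1`

One class holds both reactions shown: taken from left to right as drawn, either one is a 6 pi electrocyclic ring closure.

The cyano member and the trimethylsilyl member share one carbon skeleton. On the left-hand side of each reaction stands an open chain of six carbons, in the sequence C4, C5, C7, C2, C9, C6, with three double bonds. On the right-hand side of each stands a six-membered carbon ring with two double bonds. The new bond between atoms is C6-C4, which forms and joins the two ends of the chain. The three double bonds of the chain are gone: C5-C4, C2-C7 and C6-C9 each drop to a single bond. In their place, C7-C5 and C9-C2 each rise to a double bond. The one group that is changed stands on C7: a cyano group in the cyano member, a trimethylsilyl group in the trimethylsilyl member. On the left-hand side, C7 is an inner atom of the chain, and the group sits directly on an atom whose bonds change, C2-C7 and C7-C5. On the right-hand side, the group sits on that same atom, now a ring carbon. C7 is bonded to neither C4 nor C6, so the group stands next to C5, one atom away from the new bond.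

Two reaction energies within 1.0 kcal/mol of each other are too close to call; otherwise the more negative one is named as the lower; structures are not part of the comparison: reactants and products are those optimised at B3LYP-D3(BJ)/def2-SVP for both levels; only the level changes; the reaction energies stay electronic and in the gas phase; both reaction energies are defined alike: the difference between the reactant and the product, each at its lowest located minimum, with the left-hand side subtracted.

The cyano member has a reaction energy of -16.2 kcal/mol at B3LYP/def2-SVP, the trimethylsilyl member one of -19.4 kcal/mol, so that the trimethylsilyl member lies 3.2 kcal/mol lower.

At B3LYP-D3(BJ)/def2-SVP the cyano member shows a reaction energy of -17.4 kcal/mol, the trimethylsilyl member one of -20.1 kcal/mol: the trimethylsilyl member is lower in reaction energy by 2.7 kcal/mol.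

The difference, the trimethylsilyl member's reaction energy less the cyano member's, is what a formal exchange would cost or give: the trimethylsilyl member's reaction forwards together with the cyano member's backwards.

The step from B3LYP/def2-SVP to B3LYP-D3(BJ)/def2-SVP changes the reaction energy of the cyano member by -1.2 kcal/mol and that of the trimethylsilyl member by -0.7 kcal/mol: the difference goes from -3.2 kcal/mol to -2.7 kcal/mol, a change of 0.5 kcal/mol.

From 88 reactions of this class 108 pairs were formed and counted: the median sizes are 1.0 kcal/mol for the shift of a reaction energy and 0.4 kcal/mol for the change of a difference; in eight pairs out of ten the change stays at 1.0 kcal/mol or less; ranking is possible at B3LYP/def2-SVP for 78 pairs: at B3LYP-D3(BJ)/def2-SVP the ranking comes out the same in 75, opposite in none, too close to call in 3; this pair is part of that count.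

Looking ahead to the next pair of this class, the difference at B3LYP/def2-SVP is kept as the estimate at B3LYP-D3(BJ)/def2-SVP, with 1.0 kcal/mol either way covering eight cases out of ten; the ranking is kept in 75 of 78 ranked pairs; single reaction energies are shifted at least twice as much, 1.0 kcal/mol against 0.4 kcal/mol in the median; whether either level is right in itself, these counts do not say.

Held against that rule, this pair's difference changes by 0.5 kcal/mol, within the rule's 1.0 kcal/mol; the trimethylsilyl member stays the lower member, at B3LYP/def2-SVP and at B3LYP-D3(BJ)/def2-SVP.

How often such an estimate holds was counted on some computed cases of the class; for further cases it may hold less often.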